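The forecaster pictured one thing in `C/[N:5]=[CH:3]/[C:4](C1CC1)=[N+:8]=[N-:1]>>C[n:5]1[cH:3][c:4](C2CC2)[n:8][n:1]1`: a chain of five atoms curling shut. The step drawn here, read from left to right, is a ring closure of an alpha-diazoimine to a 1,2,3-triazole.

I read the drawing slowly. N5 carries a methyl group and is double-bonded to C3. C3 carries one hydrogen and is joined to C4. C4 bears the cyclopropyl group and the diazo unit, with N8 in the middle of that unit and N1 at its end. On the right stands a five-membered ring with three nitrogen atoms in a row. The methyl group stays on N5. The cyclopropyl group stays on C4. One bond forms, N5-N1, and it closes the ring.

Now I follow the forecaster's line. The forecaster reasoned that the chain already carried the electrons of the new ring. It argued that the barrier would depend on those pi electrons reorganizing. The forecaster assumed that the lone pair on N5 would point toward the diazo group. It inferred that the chain could curl up with ease. The forecaster expected a low barrier from all this. It reasoned that the new ring would release a great deal of energy. The forecaster concluded that this release would place the transition state early. It expected N5-N1 to stay long at that point.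

I have three things to check: the barrier, the forming bond and the look of the transition state. I commit to that order.

The barrier comes first. What follows is electronic energy at ωB97M-V/def2-TZVP on geometries from B3LYP-D3(BJ)/def2-SVP in the gas phase wherever nothing else is named, with each barrier counted from the minimum at the reactant end of the path. The calculation gives a barrier of 9.6 kcal/mol in electronic energy above the minimum at the reactant end of the path at ωB97M-V/def2-TZVP//B3LYP-D3(BJ)/def2-SVP in the gas phase. The blind forecast of 11.0 kcal/mol for the barrier in electronic energy above the minimum at the reactant end of the path at ωB97M-V/def2-TZVP//B3LYP-D3(BJ)/def2-SVP in the gas phase lies 1.4 kcal/mol over the calculated value and counts as a hit.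

Then I look at the whole path. It ends with a reaction energy in electronic energy between the minima at the two ends of the path at ωB97M-V/def2-TZVP//B3LYP-D3(BJ)/def2-SVP in the gas phase that comes to -27.8 kcal/mol. I check its shape as well. The path runs in one stage.

Now the forming bond. The target for it is N5-N1 at 1.34 Å at the product end of the path. The optimised structure has N5-N1 at 2.27 Å at the transition state. The forecast of 2.05 Å for N5-N1 is 0.22 Å shorter than the calculated value.

Next I look at the electrons. The charges are IAO charges and the bond orders are of Wiberg's kind, in the IAO basis, at B3LYP-D3(BJ)/def2-SVP. The two ends of the new bond start as N5 with a charge of -0.30 e at the reactant end of the path and N1 with a charge of -0.10 e. Then come N5 with a charge of -0.26 e at the transition state and N1 with a charge of -0.05 e.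

I ask how far the bonds have come. The new bond shows a bond order of 0.31 for N5-N1. N5-N1 has covered 20% of the way to its product bond order. The rest of the chain shows a bond order of 1.18 for C3-C4, a bond order of 1.73 for N5-C3 and a bond order of 2.21 for N8-N1. That leaves the look of the transition state: the blind forecast that the transition state would be early holds: the saddle point is early.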